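I start from the drawing: `C/[CH:3]=[N+:7](/C)[O-:5].CCC[C:4](C)=[CH2:9]>>CCC[C@:4]1(C)[O:5][N:7](C)[C@H:3](C)[CH2:9]1`. On the left, C3 carries a methyl group and a hydrogen and is double-bonded to N7. N7 carries a methyl group of its own and a formal positive charge. O5 sits on N7 with a formal negative charge. On the other partner, C4 carries a methyl group and a propyl chain, and C9 is a methylene end. C4 and C9 share the double bond.

The step drawn here, read from left to right, is a 1,3-dipolar cycloaddition of a nitrone to an alkene.

Now I read across to the product. C3-C9 forms. O5-C4 forms. C3-N7 drops to a single bond, and so does C9-C4. The drawn product holds a five-membered ring made of O5, N7, C3, C9 and C4.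

I take the saddle point and the minima on both sides as optimised at B3LYP-D3(BJ)/def2-SVP. At the saddle point the reacting atoms form a ring of five atoms, endo, with methyl as the reference group. Every other level is a single point on those geometries. So I have three questions. How high is the barrier at the geometry's own level? What does each other level give for this one saddle point? How far does each value stand from the first?

What follows is electronic energy at B3LYP-D3(BJ)/def2-SVP in the gas phase, with each barrier counted from the separated molecules, wherever nothing else is named. For the nitrone and the alkene, the calculation gives a barrier of 10.2 kcal/mol in electronic energy above the separated molecules at B3LYP-D3(BJ)/def2-SVP in the gas phase.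

Now the other levels, one basis set after another. I begin with a barrier of 18.7 kcal/mol in electronic energy above the separated molecules at B3LYP/6-31G(d)//B3LYP-D3(BJ)/def2-SVP in the gas phase. Then comes a barrier of 9.5 kcal/mol in electronic energy above the separated molecules at PBE0-D3(BJ)/def2-SVP//B3LYP-D3(BJ)/def2-SVP in the gas phase. I move on to a barrier of 17.3 kcal/mol in electronic energy above the separated molecules at M06-2X/def2-TZVP//B3LYP-D3(BJ)/def2-SVP in the gas phase. Beside it I write a barrier of 16.0 kcal/mol in electronic energy above the separated molecules at ωB97M-V/def2-TZVP//B3LYP-D3(BJ)/def2-SVP in the gas phase. The list closes with a barrier of 16.2 kcal/mol in electronic energy above the separated molecules at ωB97X-D/6-311+G(d,p)//B3LYP-D3(BJ)/def2-SVP in the gas phase.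

Next, the two sides of the step as relaxed molecules. The geometry's own level gives a -31.4 kcal/mol reaction energy in electronic energy between the separate, relaxed molecules of the two sides at B3LYP-D3(BJ)/def2-SVP in the gas phase. I begin again with a -26.0 kcal/mol reaction energy in electronic energy between the separate, relaxed molecules of the two sides at B3LYP/6-31G(d)//B3LYP-D3(BJ)/def2-SVP in the gas phase. Then comes a -38.2 kcal/mol reaction energy in electronic energy between the separate, relaxed molecules of the two sides at PBE0-D3(BJ)/def2-SVP//B3LYP-D3(BJ)/def2-SVP in the gas phase. I move on to a -32.8 kcal/mol reaction energy in electronic energy between the separate, relaxed molecules of the two sides at M06-2X/def2-TZVP//B3LYP-D3(BJ)/def2-SVP in the gas phase. Beside it I write a -35.2 kcal/mol reaction energy in electronic energy between the separate, relaxed molecules of the two sides at ωB97M-V/def2-TZVP//B3LYP-D3(BJ)/def2-SVP in the gas phase. The list closes with a -32.7 kcal/mol reaction energy in electronic energy between the separate, relaxed molecules of the two sides at ωB97X-D/6-311+G(d,p)//B3LYP-D3(BJ)/def2-SVP in the gas phase.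

That leaves my last question, and I keep the same order of levels for it. What separates each barrier from the one at the geometry's own level?

In electronic energy in the gas phase, the change from B3LYP-D3(BJ)/def2-SVP to B3LYP/6-31G(d)//B3LYP-D3(BJ)/def2-SVP raises the barrier, counted from the separated molecules, by 8.5 kcal/mol. I take the next level. In electronic energy in the gas phase, the change from B3LYP-D3(BJ)/def2-SVP to PBE0-D3(BJ)/def2-SVP//B3LYP-D3(BJ)/def2-SVP moves the barrier, counted from the separated molecules, by 0.7 kcal/mol: the two values count as about the same. Now the pair that shares a basis set. In electronic energy in the gas phase, the change from B3LYP-D3(BJ)/def2-SVP to M06-2X/def2-TZVP//B3LYP-D3(BJ)/def2-SVP raises the barrier, counted from the separated molecules, by 7.1 kcal/mol. In electronic energy in the gas phase, the change from B3LYP-D3(BJ)/def2-SVP to ωB97M-V/def2-TZVP//B3LYP-D3(BJ)/def2-SVP raises the barrier, counted from the separated molecules, by 5.8 kcal/mol. One level remains. In electronic energy in the gas phase, the change from B3LYP-D3(BJ)/def2-SVP to ωB97X-D/6-311+G(d,p)//B3LYP-D3(BJ)/def2-SVP raises the barrier, counted from the separated molecules, by 6.0 kcal/mol.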